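In `C[C:3](=[O:6])[C:7](C)=[C:8](N)N`, two amino groups sit on C8, a methyl group sits on C7, and C3 bears a methyl group and the carbonyl oxygen O6; the product of the step is `C[C:3]1=[C:7](C)[C:8](N)(N)[O:6]1`. What changes in this step is this: a carbon-oxygen bond forms, a carbon-carbon single bond becomes a double bond, a carbon-carbon double bond becomes a single bond and a carbon-oxygen double bond becomes a single bond; the class of this step holds steps that start from one molecule, taken from a public data set and computed anew, that share one pattern of such changes with it. Membership goes by the changing bonds and by which of them share an atom, not by what else the molecule bears; the largest member has 9 non-hydrogen atoms. The reactant is an unsaturated ketone: the carbonyl carbon C3 is joined by a single bond to C7, and C7 carries the double bond to C8. C7 bears no hydrogen, its three neighbours being C3, C8 and the carbon of its methyl group. C8 bears no hydrogen either, its three neighbours being C7 and the two nitrogens. Four atoms take part in the step, and they lie along one chain in the order O6, C3, C7, C8. The two ends of this chain join as the new bond C8-O6 forms. C8-C7 drops to a single bond, C3-C7 rises to a double bond, and C3-O6 drops to a single bond. At the saddle point the reacting atoms form a ring of four atoms. New in the product is a four-membered ring of one oxygen and three carbons with a double bond inside it: C8 now bears O6 and both amino groups, and O6 is an ether oxygen between C3 and C8. The geometries come from B3LYP-D3(BJ)/def2-SVP; the barriers, electronic energies in the gas phase, count from the minimum at the reactant end of the path. From M06-2X/def2-TZVP to ωB97M-V/def2-TZVP this step's barrier goes from 36.2 kcal/mol to 34.1 kcal/mol: by -2.1 kcal/mol. For that change the class's median is -2.5 kcal/mol over 123 steps computed alike; eight of ten lie between -3.0 kcal/mol and -2.0 kcal/mol; this step lies inside that span. What carries over to a next step computed alike is the barrier at M06-2X/def2-TZVP plus the class's median, with an allowance of 0.5 kcal/mol, as an estimate of the barrier at ωB97M-V/def2-TZVP: it held in eight of ten or more of these steps. This step's own barriers, 36.2 kcal/mol at M06-2X/def2-TZVP and 34.1 kcal/mol at ωB97M-V/def2-TZVP, differ by 2.1 kcal/mol; with the median added the sum reads 33.7 kcal/mol and misses by 0.4 kcal/mol: within the allowance. This step is one of the 123 steps counted.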